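I start with what is drawn. One partner is `CC(=O)[C:5]#[N+:3][O-:1]`. C5 bears an acetyl group and is joined to N3. N3 carries the formal positive charge, O1 the negative one. The other partner is `C/[CH:7]=[CH:2]\C#N`. C7 bears a methyl group, C2 a cyano group, and the two groups are cis across the double bond. I need a ring, so C5-C7 forms and O1-C2 forms. That closes `CC(=O)[C:5]1=[N:3][O:1][C@H:2](C#N)[C@@H:7]1C`, with five atoms in the ring.

What would one say without a number? The forecaster reasoned that both partners are electron-poor, so that the pairing should be weaker than in a push-pull case. It expected the barrier to sit somewhat above that of a plain dipole with a simple alkene. The forecaster thought the methyl group on C7 and the cis arrangement would add a further cost. For the reaction energy, the forecaster reasoned that two pi bonds are traded for two sigma bonds, which should give a strongly negative value. It expected the acetyl group to stabilise the product somewhat.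

Now I need energies, and I fix the convention: the level is ωB97M-V/def2-TZVP//B3LYP-D3(BJ)/def2-SVP in the gas phase and the energies are given in electronic energy, unless something else is named; a barrier is counted from the separated molecules. For the saddle point I take from the calculation a barrier of 12.2 kcal/mol in electronic energy above the separated molecules at ωB97M-V/def2-TZVP//B3LYP-D3(BJ)/def2-SVP in the gas phase. The blind forecast of 14.0 kcal/mol for the barrier in electronic energy above the separated molecules at ωB97M-V/def2-TZVP//B3LYP-D3(BJ)/def2-SVP in the gas phase lies 1.8 kcal/mol over the calculated value and counts as a hit. On the energy of the whole step: the blind forecast of -43.0 kcal/mol for the reaction energy in electronic energy between the separate, relaxed molecules of the two sides at ωB97M-V/def2-TZVP//B3LYP-D3(BJ)/def2-SVP in the gas phase lies 2.9 kcal/mol over the calculated value.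

That is one number for the barrier. I go on through the kinds of energy. Zero-point energy is the vibrational energy that a molecule keeps even in its lowest vibrational state. I add it: going from electronic energy to electronic energy with zero-point energy at B3LYP-D3(BJ)/def2-SVP in the gas phase moves the barrier, counted from the separated molecules, by 0.8 kcal/mol, which counts as about the same. Next the enthalpy: going from electronic energy to enthalpy at B3LYP-D3(BJ)/def2-SVP in the gas phase moves the barrier, counted from the separated molecules, by 0.3 kcal/mol, which counts as about the same. Then the free energy, and here going from electronic energy to free energy (harmonic, 1 atm) at B3LYP-D3(BJ)/def2-SVP in the gas phase raises the barrier, counted from the separated molecules, by 13.5 kcal/mol. I treat the low modes after Grimme and find a barrier of 26.2 kcal/mol in free energy (low modes after Grimme, 1 atm) above the separated molecules at ωB97M-V/def2-TZVP//B3LYP-D3(BJ)/def2-SVP in the gas phase. Finally I change the standard state and arrive at a barrier of 24.3 kcal/mol in free energy (low modes after Grimme, 1 M) above the separated molecules at ωB97M-V/def2-TZVP//B3LYP-D3(BJ)/def2-SVP in the gas phase.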